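`Cc1ccc(-[c:1]2[n:6][n:5][n:7](C)[n:8]2)o1`

A: The reactant carries a five-membered ring of one carbon and four nitrogens. A methyl group sits on N7 and a methyl-substituted furan ring on C1: `Cc1ccc(-[c:1]2[n:6][n:5][n:7](C)[n:8]2)o1>>Cc1ccc([C:1]#[N+:8][N-:7]C)o1.[N:6]#[N:5]`. As drawn, from left to right, this step is a loss of dinitrogen from a 2,5-disubstituted tetrazole to a nitrile imine.

B: So C1 keeps its furan ring and N7 keeps its methyl group, while C1-N6 and N7-N5 break. N5 and N6 leave as dinitrogen.

A: What remains is a chain of C1, N8 and N7, with a positive formal charge on N8 and a negative one on N7.

B: Which number do we call the barrier of that saddle point? How high is it, and does the answer shift with the kind of energy, the level or the medium?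

A: What follows is electronic energy at ωB97M-V/def2-TZVP on geometries from B3LYP-D3(BJ)/def2-SVP in the gas phase wherever nothing else is named, with each barrier counted from the reactant at its lowest located minimum. For this loss of dinitrogen the calculation finds a barrier in electronic energy above the reactant at its lowest located minimum at ωB97M-V/def2-TZVP//B3LYP-D3(BJ)/def2-SVP in the gas phase that comes to 50.9 kcal/mol.

B: Now add zero-point energy.

A: The saddle point then stands at a barrier in electronic energy with zero-point energy above the reactant at its lowest located minimum at ωB97M-V/def2-TZVP//B3LYP-D3(BJ)/def2-SVP in the gas phase that comes to 47.2 kcal/mol.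

B: And enthalpy?

A: The enthalpy of activation is the enthalpy of the saddle point minus that of the reactant, electronic energy with its zero-point and thermal terms on each side. Here the step has a barrier in enthalpy above the reactant at its lowest located minimum at ωB97M-V/def2-TZVP//B3LYP-D3(BJ)/def2-SVP in the gas phase that comes to 47.8 kcal/mol.

B: Free energy next, with each treatment of the low modes and each standard state.

A: The harmonic treatment gives a barrier in free energy (harmonic, 1 atm) above the reactant at its lowest located minimum at ωB97M-V/def2-TZVP//B3LYP-D3(BJ)/def2-SVP in the gas phase that comes to 46.5 kcal/mol. Changing the standard state gives a barrier in free energy (harmonic, 1 M) above the reactant at its lowest located minimum at ωB97M-V/def2-TZVP//B3LYP-D3(BJ)/def2-SVP in the gas phase that comes to 46.5 kcal/mol. With the low modes treated after Grimme, the calculation puts a barrier in free energy (low modes after Grimme, 1 atm) above the reactant at its lowest located minimum at ωB97M-V/def2-TZVP//B3LYP-D3(BJ)/def2-SVP in the gas phase that comes to 46.6 kcal/mol. The other standard state then gives a barrier in free energy (low modes after Grimme, 1 M) above the reactant at its lowest located minimum at ωB97M-V/def2-TZVP//B3LYP-D3(BJ)/def2-SVP in the gas phase that comes to 46.6 kcal/mol.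

B: And the same ladder at the level of the geometries?

A: Going from electronic energy to electronic energy with zero-point energy at B3LYP-D3(BJ)/def2-SVP in the gas phase lowers the barrier, counted from the reactant at its lowest located minimum, by 3.7 kcal/mol. Next, going from electronic energy to enthalpy at B3LYP-D3(BJ)/def2-SVP in the gas phase lowers the barrier, counted from the reactant at its lowest located minimum, by 3.1 kcal/mol. Then going from electronic energy to free energy (harmonic, 1 atm) at B3LYP-D3(BJ)/def2-SVP in the gas phase lowers the barrier, counted from the reactant at its lowest located minimum, by 4.4 kcal/mol.

B: What do other levels make of the same structures?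

A: Keeping the structures of the saddle point and of the minima on both sides as B3LYP-D3(BJ)/def2-SVP gave them, the barrier in electronic energy above the reactant at its lowest located minimum in the gas phase is 43.3 kcal/mol at B3LYP-D3(BJ)/def2-SVP, 49.7 kcal/mol at M06-2X/6-311+G(d,p), 50.6 kcal/mol at ωB97X-D/6-311+G(d,p), 54.6 kcal/mol at ωB97X-D/def2-SVP and 50.9 kcal/mol at ωB97M-V/def2-TZVP.

B: Each shift, please, counted from the level that gave the structures?

A: Going from B3LYP-D3(BJ)/def2-SVP to M06-2X/6-311+G(d,p)//B3LYP-D3(BJ)/def2-SVP, in electronic energy in the gas phase, raises the barrier, counted from the reactant at its lowest located minimum, by 6.4 kcal/mol. Next, going from B3LYP-D3(BJ)/def2-SVP to ωB97X-D/6-311+G(d,p)//B3LYP-D3(BJ)/def2-SVP, in electronic energy in the gas phase, raises the barrier, counted from the reactant at its lowest located minimum, by 7.3 kcal/mol. Then going from B3LYP-D3(BJ)/def2-SVP to ωB97X-D/def2-SVP//B3LYP-D3(BJ)/def2-SVP, in electronic energy in the gas phase, raises the barrier, counted from the reactant at its lowest located minimum, by 11.3 kcal/mol.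

B: What does a surrounding continuum do to the climb?

A: Going from the gas phase to a conductor-like polarizable continuum model of toluene at B3LYP-D3(BJ)/def2-SVP, in electronic energy, raises the barrier, counted from the reactant at its lowest located minimum, by 1.9 kcal/mol. Next, going from the gas phase to the SMD (solvation model based on density) continuum model of toluene at B3LYP-D3(BJ)/def2-SVP, in electronic energy, raises the barrier, counted from the reactant at its lowest located minimum, by 2.7 kcal/mol. Then going from the gas phase to a conductor-like polarizable continuum model of acetonitrile at B3LYP-D3(BJ)/def2-SVP, in electronic energy, raises the barrier, counted from the reactant at its lowest located minimum, by 3.4 kcal/mol. Finally, going from the gas phase to the SMD (solvation model based on density) continuum model of acetonitrile at B3LYP-D3(BJ)/def2-SVP, in electronic energy, raises the barrier, counted from the reactant at its lowest located minimum, by 4.4 kcal/mol.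

B: Where does the step lead?

A: The step shows a 21.2 kcal/mol reaction energy in electronic energy between the minima at the two ends of the path at B3LYP-D3(BJ)/def2-SVP in the gas phase. The calculation also finds a 23.3 kcal/mol reaction energy in electronic energy between the minima at the two ends of the path at ωB97M-V/def2-TZVP//B3LYP-D3(BJ)/def2-SVP in the gas phase.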